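Here is the reaction, `C=[CH:9][C@@H:2](C)[C:7](C)=O>>C=[C:9]=[CH:2]C.C[CH:7]=O`: which bonds have to be made and broken, and how far does its barrier depend on the kind of calculation?

C7-H9 has to form, and C9-H9 and C2-C7 have to break. In this step, as in every member of its class, a carbon-hydrogen bond forms, a carbon-carbon bond breaks, a carbon-hydrogen bond breaks and a carbon-carbon single bond becomes a double bond; the members are steps that start from one molecule, all from two public data sets and recomputed here. The sorting looks at the changing bonds and at which of them share an atom, at nothing beyond in the molecule; the members hold up to 10 non-hydrogen atoms.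

Take the reactant, `C=[CH:9][C@@H:2](C)[C:7](C)=O`, atom by atom. It is an open-chain ketone with no ring as drawn and no formal charge on any atom. C7 is the carbonyl carbon: it carries the oxygen and a methyl group and is joined to C2. C2 is a stereocentre: it bears a hydrogen and a methyl group and links C7 to C9. C9 is the inner carbon of a vinyl group, doubly bonded to a methylene end, and its one hydrogen is H9. C7 starts with no hydrogen at all. At the saddle point, the reacting atoms C2, C7, H9 and C9 form a ring of four atoms. The one molecule then splits into two. The first product, `C=[C:9]=[CH:2]C`, is an allene: C2-C9 rises to a double bond, C9 now bears two double bonds and no hydrogen, and C2 bears its hydrogen and methyl group. The second product, `C[CH:7]=O`, is acetaldehyde, in which C7 now bears the former H9 in place of C2.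

The geometries come from B3LYP-D3(BJ)/def2-SVP; the barriers, electronic energies in the gas phase, count from the minimum at the reactant end of the path. At M06-2X/def2-TZVP this step's barrier is 90.6 kcal/mol, at ωB97M-V/def2-TZVP 91.4 kcal/mol: a move by +0.8 kcal/mol. For that change the class's median is +0.2 kcal/mol over 309 steps computed alike; eight of ten lie between -1.6 kcal/mol and +1.3 kcal/mol; this step lies inside that span. In the median the class hardly moves, by +0.2 kcal/mol: what matters is the allowance; the barrier at ωB97M-V/def2-TZVP of a next step computed alike is estimated by its barrier at M06-2X/def2-TZVP with the class's median added, give or take 1.8 kcal/mol: in the class itself that held for eight of ten or more of the steps. This step's own barriers, 90.6 kcal/mol at M06-2X/def2-TZVP and 91.4 kcal/mol at ωB97M-V/def2-TZVP, differ by 0.8 kcal/mol; adding the median gives 90.8 kcal/mol and leaves 0.6 kcal/mol: within the allowance. This step is one of the 309 steps counted.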